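The methoxycarbonyl member is drawn as `COC(=O)[CH:4]=[N+:7]=[N-:2].COC(=O)C[C:9]#[CH:5]>>COC(=O)C[C:9]1=[CH:5][N:2]=[N:7][C@@H:4]1C(=O)OC`, and the hydrogen member as `[CH2:4]=[N+:7]=[N-:2].COC(=O)C[C:9]#[CH:5]>>COC(=O)C[C:9]1=[CH:5][N:2]=[N:7][CH2:4]1`. The pair shown is made of two reactions of a single class: each time, from left to right as drawn, a 1,3-dipolar cycloaddition of a diazo compound to an alkyne.

Both reactions share the alkyne on the left-hand side, with C5 as its terminal carbon and C9 as the carbon bearing a methylene group that carries an ester group. Both also share the labelling of the diazo unit, with C4, N7 and N2 in a chain. On the right-hand side of each reaction stands one molecule with a five-membered ring, made up of C4, C9, C5, N2 and N7. Two bonds form, C4-C9 and N2-C5, each a new bond between the two left-hand partners. No pair of atoms bonded on the left-hand side is parted on the right-hand side. C4-N7 drops to a single bond, and C9-C5, triple on the left-hand side, is double on the right-hand side. The formal charges on N7 and N2 are gone from the right-hand side. The changed group stands on C4, an atom whose bonds change. In the methoxycarbonyl member, C4 carries a methoxycarbonyl group and a hydrogen on the left-hand side and keeps both as a ring carbon on the right-hand side. In the hydrogen member, a second hydrogen takes the place of that group on each side.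

Two reaction energies within 1.0 kcal/mol of each other are too close to call; otherwise the more negative one is named as the lower; reactants and products keep the structures optimised at B3LYP-D3(BJ)/def2-SVP, at whichever level their energy is computed; for both members the reaction energy is taken between the separate, relaxed molecules of the two sides, right-hand side less left-hand side; only the level changes; the reaction energies stay electronic and in the gas phase. For the reaction energy at B3LYP/def2-SVP the calculation returns -43.1 kcal/mol for the methoxycarbonyl member and -51.8 kcal/mol for the hydrogen member: the hydrogen member is lower in reaction energy by 8.7 kcal/mol. Taken at B3LYP-D3(BJ)/def2-SVP, the reaction energy is -50.3 kcal/mol in the methoxycarbonyl member's case and -56.9 kcal/mol in the hydrogen member's; the two differ by 6.6 kcal/mol, with the hydrogen member the lower. The difference, the hydrogen member's reaction energy less the methoxycarbonyl member's, is what a formal exchange would cost or give: the hydrogen member's reaction forwards together with the methoxycarbonyl member's backwards. From B3LYP/def2-SVP to B3LYP-D3(BJ)/def2-SVP, -7.2 kcal/mol is the shift of the methoxycarbonyl member's reaction energy and -5.1 kcal/mol that of the hydrogen member's; the difference between the two changes by 2.1 kcal/mol, from -8.7 kcal/mol to -6.6 kcal/mol. In this class, where 566 pairs of 491 reactions are counted, a pair's difference changes by a median of 0.8 kcal/mol, against 6.8 kcal/mol for a reaction energy alone, both as sizes; in eight pairs out of ten the change is 1.6 kcal/mol or less; a lower member is named at B3LYP/def2-SVP in 415 pairs; at B3LYP-D3(BJ)/def2-SVP that member stays lower in 372, gives way in 7, and the call is too close in 36; the pairs counted for the class include this pair. Given a further pair from this class, the difference at B3LYP/def2-SVP serves as the estimate at B3LYP-D3(BJ)/def2-SVP, to within 1.6 kcal/mol eight times out of ten; of the 415 ranked pairs the ranking survives in 372; one reaction energy alone shifts by 6.8 kcal/mol in the median, at least double the 0.8 kcal/mol of a difference; agreement between the two settings is counted; the accuracy of either level is a separate matter. For this pair the rule is off by 2.1 kcal/mol, a miss outside the 1.6 kcal/mol that covers eight pairs in ten; the ranking is the same both times: the hydrogen member lies lower at B3LYP/def2-SVP and at B3LYP-D3(BJ)/def2-SVP.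

How often such an estimate holds was counted on some computed cases of the class; for further cases it may hold less often.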